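`CC/[C:8]([N:3]=[N+:6]=[N-:5])=[N:4]\C>>CC[c:8]1[n:3][n:6][n:5][n:4]1C`

`C/[N:4]=[C:8](\c1cccc([N+](=O)[O-])c1)[N:3]=[N+:6]=[N-:5]>>C[n:4]1[c:8](-c2cccc([N+](=O)[O-])c2)[n:3][n:6][n:5]1`

The pair shown is made of two reactions of a single class: each time, from left to right as drawn, an azide-tetrazole ring closure.

What stays the same in both: C8 carries an azide chain, running N3, N6, N5, and a double bond to N4, and N4 bears a methyl group. The left-hand side of each reaction, in the ethyl member and the 3-nitrophenyl member alike, is that open-chain molecule, with N5 at the free end of the azide and bonded to N6 alone. The right-hand side of each is a tetrazole, a five-membered ring of four nitrogens and one carbon. Going round it: C8, N3, N6, N5, N4. The new bond is N4-N5: it forms and closes the ring. No bond is gone, as every pair of atoms joined on the left is still joined on the right. With the ring written in alternating single and double bonds, C8-N3 rises to a double bond, and N4-C8 and N3-N6 each drop to a single bond.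

The one group that changes between the members stands directly on C8, an atom whose bonds change, on both sides of each reaction. On the right-hand side that puts it on the ring carbon, next to N3 and N4. In the ethyl member C8 carries an ethyl group, joined through its methylene carbon. In the 3-nitrophenyl member C8 carries a benzene ring, joined through one ring carbon, and the nitro group sits on that benzene ring, meta to the joint, away from the atoms whose bonds change.

The four numbers rest on the structures optimised at B3LYP-D3(BJ)/def2-SVP; which member has the lower, that is the more negative, reaction energy is said only for differences above 1.0 kcal/mol; neither the kind of energy nor the medium changes: each number is an electronic reaction energy in the gas phase; one definition serves both members: right-hand side less left-hand side, taken between the reactant and the product, each at its lowest located minimum.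

At B3LYP/def2-SVP the reaction energy of the ethyl member is -16.7 kcal/mol and that of the 3-nitrophenyl member -17.8 kcal/mol: a difference of 1.1 kcal/mol, and the 3-nitrophenyl member lies lower.

The reaction energies at B3LYP-D3(BJ)/def2-SVP are -17.1 kcal/mol (the ethyl member) and -18.1 kcal/mol (the 3-nitrophenyl member); with a difference of 1.0 kcal/mol no lower member is named.

The 3-nitrophenyl member's reaction energy less the ethyl member's equals the energy of an exchange on paper, in which the 3-nitrophenyl member's reaction runs forwards and the ethyl member's backwards.

The step from B3LYP/def2-SVP to B3LYP-D3(BJ)/def2-SVP changes the reaction energy of the ethyl member by -0.4 kcal/mol and that of the 3-nitrophenyl member by -0.3 kcal/mol; the difference between the two changes by 0.1 kcal/mol, from -1.1 kcal/mol to -1.0 kcal/mol.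

Within the class (447 counted pairs from 391 reactions), the median shift of a reaction energy is 0.7 kcal/mol in size, the median change of a difference 0.1 kcal/mol; eight in ten differences change by 0.1 kcal/mol or less; for the 166 pairs that can be ranked at B3LYP/def2-SVP, the ranking at B3LYP-D3(BJ)/def2-SVP is the same in 159, reversed in none and too close to call in 7; this pair was itself counted for the class.

For a pair of the class that was not counted, take the difference at B3LYP-D3(BJ)/def2-SVP to be its value at B3LYP/def2-SVP: within 0.1 kcal/mol of that value eight times out of ten; the ranking is kept in 159 of 166 ranked pairs; single reaction energies are shifted at least twice as much, 0.7 kcal/mol against 0.1 kcal/mol in the median; the accuracy of either level is not what these counts test.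

This pair: a change of 0.1 kcal/mol in the difference, within the 0.1 kcal/mol that covers eight pairs in ten; the ranking that can be given at B3LYP/def2-SVP, with the 3-nitrophenyl member lower, is too close to call at B3LYP-D3(BJ)/def2-SVP.

How often such an estimate holds was counted on some computed cases of the class; for further cases it may hold less often.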